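In `c1cc([N+:4]([BH3-:9])=[CH2:6])co1>>c1cc([N:4]([BH2:9])[CH3:6])co1`, the reactant carries three groups on the nitrogen N4: the boron B9, the methylene carbon C6 joined to N4 by a double bond, and a furan ring attached through a ring carbon that is not bonded to the ring oxygen. N4 has a formal positive charge and B9 a formal negative charge. B9 bears three hydrogens, one of them named H9, and C6 bears two hydrogens. The furan ring has five atoms, one of them oxygen, and carries no further substituent. H9 is joined to C6 through three bonds, by way of B9 and N4. In the step, H9 passes from B9 to C6: B9-H9 breaks, H9-C6 forms, and C6-N4 drops to a single bond. The product has a methyl group on N4 and a boron with two hydrogens, and neither N4 nor B9 carries a formal charge.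

We have computed 37 reactions of this reaction's class ourselves and counted them into a card (the numbers of one class's reactions, counted together); as drawn, each of them is a hydride shift from boron to carbon in the Lewis adduct of a borane and an imine; they all start from the adduct of borane or dimethylborane and an imine of formaldehyde, and have their barrier counted from that adduct, not from the free reactants. The setting: electronic energy, ωB97M-V/def2-TZVP//B3LYP-D3(BJ)/def2-SVP, the gas phase; a barrier is measured from the minimum at the reactant end of the path. 25.5 kcal/mol is the card's median barrier, and 22.3 kcal/mol to 27.5 kcal/mol holds eight of ten of its barriers. On its own members, one left out at a time, the card's estimate errs by 1.9 kcal/mol on the mean and stays within two kcal/mol for 68% of them. For this reaction, left out of the count, the card says 25.4 kcal/mol. This reaction's barrier from the calculation itself is 26.5 kcal/mol. This reaction's barrier falls inside the span of eight of ten of the card's barriers. At 1.1 kcal/mol too low, the estimate's miss is smaller than the card's mean error of 1.9 kcal/mol. At the saddle point, the card has H9-C6 between 1.89 Å and 2.07 Å in eight of ten reactions and estimates 1.95 Å; calculated: 2.00 Å; the card has B9-H9 between 1.25 Å and 1.27 Å in eight of ten reactions and estimates 1.26 Å; calculated: 1.26 Å.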